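Both reactions use the same four-membered ketone, `O=C1CCC1`, and make the same change to it, drawn here with labels for the methoxymethyl member: `COC[NH2+:5][BH3-:6].C1C[C:1](=[O:4])C1>>COC[NH:5][BH2:6].C1C[CH:1]([OH:4])C1`. In one step, H6 passes from B6 to C1 and H5 passes from N5 to O4. H5-O4 and H6-C1 form, H5-N5 and B6-H6 break, and the ketone becomes the alcohol `OC1CCC1`.

What differs? Only the group on N5: methoxymethyl in `[BH3-:6][NH2+:5]COC`, cyclopropyl in `[BH3-:6][NH2+:5]C1CC1`. N5 is a reacting atom that loses a bond to hydrogen, and B6, the atom next to it, loses one too.

What does this swap do to the barrier? Unless something else is named, an energy here is an electronic energy at ωB97M-V/def2-TZVP on geometries from B3LYP-D3(BJ)/def2-SVP in the gas phase and a barrier is counted from the separated molecules. In the calculation, going from the cyclopropyl member to the methoxymethyl member raises the barrier in electronic energy above the separated molecules at ωB97M-V/def2-TZVP//B3LYP-D3(BJ)/def2-SVP in the gas phase by 2.5 kcal/mol, from 6.1 kcal/mol to 8.6 kcal/mol.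

Where on the path does each saddle point stand? For what comes next, the bond orders are of Wiberg's kind, in the IAO basis and the charges are IAO charges, at B3LYP-D3(BJ)/def2-SVP. Along the two computed paths, the transition state is early in both members.

Do the forming and breaking bonds stand at different points in the two members? The two members are about the same in the share of its change in bond order that H5-O4 has made, the share of its change in bond order that H6-C1 has made, the share of its change in bond order that H5-N5 has made, the share of its change in bond order that B6-H6 has made, the charge on H5, the charge on H6, the charge on C1 and the charge on O4, all at the transition state.

How do the bonds at H5 compare within each member? The group sits on N5, the atom that gives up H5. At the transition state of the cyclopropyl member, H5-O4 and H5-N5 are about equally far along, and H5-O4 and H5-N5 are about equally far along at the transition state of the methoxymethyl member.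

And the bonds at H6, one atom further from the group? B6-H6 and H6-C1 are about equally far along at the transition state of the cyclopropyl member, and B6-H6 and H6-C1 are about equally far along at the transition state of the methoxymethyl member.

In the cyclopropyl member, how does B6-H6 compare with the two bonds at H5? B6-H6 is further along than H5-O4 at the transition state of the cyclopropyl member, and B6-H6 is further along than H5-N5 at the transition state of the cyclopropyl member.

What charges sit on the two atoms nearest the group? On the atom that carries it, the charge on N5 at the transition state of the methoxymethyl member, -0.33 e, is more negative than that at the transition state of the cyclopropyl member, -0.30 e. One bond away, the charge on B6 at the transition state of the cyclopropyl member, -0.16 e, is more positive than that at the transition state of the methoxymethyl member, -0.19 e.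

Where does the step end? The products are `BNCOC` for the one group and `BNC1CC1` for the other, each beside the alcohol. For these two ends of the step, the reaction energy in electronic energy between the separate, relaxed molecules of the two sides at ωB97M-V/def2-TZVP//B3LYP-D3(BJ)/def2-SVP in the gas phase for the cyclopropyl member, -18.1 kcal/mol, and that for the methoxymethyl member, -18.4 kcal/mol, are about the same.

And the barriers from the method that gave the geometries? Computed that way, the barrier in electronic energy above the separated molecules at B3LYP-D3(BJ)/def2-SVP in the gas phase for the cyclopropyl member, 0.0 kcal/mol, is lower than that for the methoxymethyl member, 2.9 kcal/mol.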